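Which bonds change in this step, and what do I allow for on a next step of its class?

Begin with the groups on the reacting atoms, as the reaction draws them: `C[C:3](C)=[N:8]O[C:7](=O)[NH2:2]>>C[C:3](C)([N:8]1O[C:7]1=O)[NH2:2]`. What is called its class here: steps of two public data sets, computed anew, whose bonds form, break and change in order between the same elements and in the same pattern as this one's. C3 carries two methyl groups and stands in a double bond to N8. N8 has one further neighbour, an oxygen, and that oxygen links it to C7. C7 is a carbonyl carbon: it has a doubly bonded oxygen of its own and, as its third partner, the amino nitrogen N2. The reactant is therefore an open chain, an oxime whose oxygen is bonded to a carbonyl group bearing an amino group, with no ring anywhere in it. N2 has two hydrogens, while N8, C3 and C7 have none.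

Now read across the arrow, taking the amino group first. N2 changes its carbon partner: C7-N2 breaks and the new bond C3-N2 forms. In the same step the new bond C7-N8 forms, and C3-N8 drops to a single bond. All four of these bonds lie among C3, N8, C7 and N2, and at the saddle point these reacting atoms form a ring of four atoms. The oxygen between N8 and C7 stays bonded to both of them throughout.

The product has a three-membered ring made of N8, that oxygen and C7, and C7 keeps its carbonyl oxygen. C3 now bears the two methyl groups, the amino group and N8.

Geometries from B3LYP-D3(BJ)/def2-SVP; on them electronic energies in the gas phase, barriers from the minimum at the reactant end of the path. This step's barrier is 70.3 kcal/mol at B3LYP/def2-SVP and 68.0 kcal/mol at B3LYP-D3(BJ)/def2-SVP: it moves by -2.3 kcal/mol. The 101 steps of its class computed alike show -0.6 kcal/mol in the median for that change, eight of ten between -1.7 kcal/mol and +0.2 kcal/mol: this step lies under the lower end of that span. The barrier at B3LYP/def2-SVP with the class's median added came within 1.1 kcal/mol of the barrier at B3LYP-D3(BJ)/def2-SVP in eight of ten or more of these steps: allow for as much on a next step of the class. For this step the sum did not come within the allowance: 69.7 kcal/mol, 1.7 kcal/mol from its barrier at B3LYP-D3(BJ)/def2-SVP; taken as it is, the barrier at B3LYP/def2-SVP misses that at B3LYP-D3(BJ)/def2-SVP by 2.3 kcal/mol; this step is one of the 101 steps counted.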